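Look at what sits on the reacting atoms in `COC(OC)[C:6](=[C:9]=[O:1])[C:2](C)=[O:10].C[C:4]#[CH:5]>>COC(OC)[c:6]1[c:9](=[O:1])[c:4](C)[cH:5][o:10][c:2]1C`. C9 is the ketene carbon, placed between O1 and C6. C6 carries the dimethoxymethyl group and also the acetyl carbon C2, and C2 holds a methyl group and the carbonyl oxygen O10. In the alkyne, C4 bears a methyl group and C5 bears a hydrogen. What has to happen? Two bonds form: O10-C5 and C9-C4. A six-membered ring closes through C6, C9, C4, C5, O10 and C2, with O1 outside the ring on C9, the methyl group on C2 and the dimethoxymethyl group on C6. The step drawn here, read from left to right, is a [4+2] cycloaddition of an alpha-oxoketene with an alkyne to a 4H-pyran-4-one.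

The saddle point and the minima on both sides of it were optimised at B3LYP-D3(BJ)/def2-SVP, and every other level here is a single point on those geometries. So you can ask two plain questions. What does each change of level do to the barrier? And how high is the barrier at each level? The level is B3LYP-D3(BJ)/def2-SVP in the gas phase and the energies are given in electronic energy, unless something else is named; a barrier is counted from the separated molecules.

Take the shifts one at a time, and begin with the dispersion term. At B3LYP-D3(BJ)/def2-SVP, in electronic energy, the D3(BJ) dispersion term lowers the barrier, counted from the separated molecules, by 6.7 kcal/mol. Now a change of basis set alone: going from B3LYP-D3(BJ)/def2-SVP to B3LYP-D3(BJ)/def2-TZVP//B3LYP-D3(BJ)/def2-SVP, in electronic energy in the gas phase, raises the barrier, counted from the separated molecules, by 4.6 kcal/mol. Next, a change of functional on the same basis set: going from B3LYP-D3(BJ)/def2-SVP to ωB97X-D/def2-SVP//B3LYP-D3(BJ)/def2-SVP, in electronic energy in the gas phase, raises the barrier, counted from the separated molecules, by 4.8 kcal/mol. The next level differs in functional and in basis set: going from B3LYP-D3(BJ)/def2-SVP to ωB97X-D/6-311+G(d,p)//B3LYP-D3(BJ)/def2-SVP, in electronic energy in the gas phase, raises the barrier, counted from the separated molecules, by 7.9 kcal/mol. The remaining level also differs in both: going from B3LYP-D3(BJ)/def2-SVP to ωB97M-V/def2-TZVP//B3LYP-D3(BJ)/def2-SVP, in electronic energy in the gas phase, raises the barrier, counted from the separated molecules, by 7.6 kcal/mol.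

Now for the barriers themselves, in the same order of levels. Your starting point in the calculation is a 17.9 kcal/mol barrier in electronic energy above the separated molecules at B3LYP-D3(BJ)/def2-SVP in the gas phase. Next comes a 24.6 kcal/mol barrier in electronic energy above the separated molecules at B3LYP/def2-SVP//B3LYP-D3(BJ)/def2-SVP in the gas phase. For the change of basis set you get a 22.5 kcal/mol barrier in electronic energy above the separated molecules at B3LYP-D3(BJ)/def2-TZVP//B3LYP-D3(BJ)/def2-SVP in the gas phase. The change of functional gives a 22.7 kcal/mol barrier in electronic energy above the separated molecules at ωB97X-D/def2-SVP//B3LYP-D3(BJ)/def2-SVP in the gas phase. The level that differs in both comes out with a 25.7 kcal/mol barrier in electronic energy above the separated molecules at ωB97X-D/6-311+G(d,p)//B3LYP-D3(BJ)/def2-SVP in the gas phase. The series closes with a 25.5 kcal/mol barrier in electronic energy above the separated molecules at ωB97M-V/def2-TZVP//B3LYP-D3(BJ)/def2-SVP in the gas phase.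

And what about the two ends of the step? How does the energy of the separate molecules compare with that of the product at each level? The same order of levels opens with a reaction energy of -64.0 kcal/mol in electronic energy between the separate, relaxed molecules of the two sides at B3LYP-D3(BJ)/def2-SVP in the gas phase. Beside it stands a reaction energy of -57.3 kcal/mol in electronic energy between the separate, relaxed molecules of the two sides at B3LYP/def2-SVP//B3LYP-D3(BJ)/def2-SVP in the gas phase. Then come a reaction energy of -54.9 kcal/mol in electronic energy between the separate, relaxed molecules of the two sides at B3LYP-D3(BJ)/def2-TZVP//B3LYP-D3(BJ)/def2-SVP in the gas phase and a reaction energy of -66.4 kcal/mol in electronic energy between the separate, relaxed molecules of the two sides at ωB97X-D/def2-SVP//B3LYP-D3(BJ)/def2-SVP in the gas phase. The series ends with a reaction energy of -57.6 kcal/mol in electronic energy between the separate, relaxed molecules of the two sides at ωB97X-D/6-311+G(d,p)//B3LYP-D3(BJ)/def2-SVP in the gas phase and a reaction energy of -57.5 kcal/mol in electronic energy between the separate, relaxed molecules of the two sides at ωB97M-V/def2-TZVP//B3LYP-D3(BJ)/def2-SVP in the gas phase.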